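The bonds to be made and broken are read from the labels of `c1ccc([N+:4](=[CH2:2])[O-:7])cc1.FC(F)(F)[C:6]#[CH:5]>>FC(F)(F)[C:6]1=[CH:5][CH2:2][N:4](c2ccccc2)[O:7]1`. The step drawn here, read from left to right, is a 1,3-dipolar cycloaddition of a nitrone to an alkyne.

Two bonds form, C2-C5 and O7-C6, and each joins an atom of one molecule to an atom of the other. No connection between atoms is severed as drawn; the changes within each molecule are changes of bond order. The nitrone `[CH2:2]=[N+:4]([O-:7])c1ccccc1` carries its reacting atoms in a chain of three: C2, N4 and O7. C2 is a methylene end, bearing two hydrogens and doubly bonded to N4. N4 carries a formal positive charge, a phenyl group and a single bond to O7, and O7 carries a formal negative charge. The alkyne `[CH:5]#[C:6]C(F)(F)F` has two reacting atoms, C5 and C6, joined by a triple bond. C5 is the terminal carbon and bears one hydrogen; C6 bears the trifluoromethyl group. The pairing as drawn ties the methylene end of the nitrone to the terminal carbon of the alkyne, and the oxygen to the carbon with the trifluoromethyl group. C2-N4 drops to a single bond. The triple bond C5-C6 drops to a double bond. N4 and O7 are joined by a single bond on both sides of the arrow. The product `FC(F)(F)[C:6]1=[CH:5][CH2:2][N:4](c2ccccc2)[O:7]1` holds a new five-membered ring, closed by the two new bonds, and its formal charges are gone: N4 is a neutral nitrogen bearing the phenyl group, C2 is a methylene carbon, C5 bears its hydrogen, and C6 bears O7 and the trifluoromethyl group.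

Geometries from B3LYP-D3(BJ)/def2-SVP; on them electronic energies in the gas phase, barriers from the complex of the two partners. From the separated molecules this step's barrier at B3LYP-D3(BJ)/def2-SVP reads 0.3 kcal/mol; they first bind to a complex 6.5 kcal/mol below them, and from that complex the barriers here are counted. The depth of the complex is no sharp number here: in a double-zeta basis close partners borrow each other's basis functions, and that lowers both the complex and the transition state by a few kcal/mol against the separated molecules. This step's barrier is 6.8 kcal/mol at B3LYP-D3(BJ)/def2-SVP and 8.7 kcal/mol at B3LYP-D3(BJ)/def2-TZVP: it moves by +1.9 kcal/mol. Eight of ten of the 230 steps of its class computed alike show a move between +1.3 kcal/mol and +2.6 kcal/mol, with a median of +2.1 kcal/mol: this step lies inside that span. For a next step of this class computed alike: add the class's median to the barrier at B3LYP-D3(BJ)/def2-SVP and allow for 0.8 kcal/mol: in eight of ten or more of these steps the sum lay that near the barrier at B3LYP-D3(BJ)/def2-TZVP. For this step the sum is 8.9 kcal/mol and the barrier at B3LYP-D3(BJ)/def2-TZVP 8.7 kcal/mol: 0.2 kcal/mol apart, within the allowance; without the median added the miss is 1.9 kcal/mol; this step is itself among the 230 steps counted.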